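I begin with the step as drawn: `N(C[C:3]#[CH:8])CCCN1C(=O)S/C(C1=O)=C/c1ccc([N+]([O-])=O)cc1.c1([N:1]=[N+:9]=[N-:7])ccc(cc1)OC>>c1(/C=C2/SC(N(CCCNC[c:3]3[n:7][n:9][n:1]([cH:8]3)-c3ccc(OC)cc3)C2=O)=O)ccc([N+]([O-])=O)cc1`.

The forecaster pictured one transition state in which the new bonds would form. The forecaster saw the drawings, the bonds that change, the method and the questions, and no number. Read left to right, the step is a cycloaddition of an azide to a terminal alkyne that gives the 1,4-triazole.

I read the atoms off the drawing. In the reactant, C8 and C3 share a triple bond. C8 carries a hydrogen, and C3 carries the methylene group that reaches the amine chain. N1, N9 and N7 make up the azide, with N1 on the anisyl ring. In the product, these five atoms sit in one ring, with C8-N1 and C3-N7 as the new bonds.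

Now the height of the barrier. The forecaster judged the alkyne unactivated. The distant ring system should have little electronic effect on the triple bond. The para-methoxy group should hardly change the barrier. The forecaster reasoned that the main cost would come from bending the azide and the alkyne out of their linear shapes. The forecaster expected a barrier like that of simple azide and alkyne pairs.

Next, the lengths. The forecaster expected early bond formation, but it reasoned that the bending demand would limit how long the forming bonds could be. The forecaster reasoned that the charge on the terminal N7 would favour a slightly more advanced bond to C3. The forecaster thought the aryl-bearing N1 less ready to bond. It reasoned that C8 would offset this by carrying only hydrogen. The forecaster concluded that these effects would largely cancel and that C3-N7 would be slightly shorter than C8-N1.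

That is the whole forecast. I commit to it and turn to the calculation.

The origin of energies and geometries is a neural network potential named OrbMol v2. The potential stands in for ωB97M-V with def2-TZVPD. A small network taught on like steps at the potential's target DFT level corrected both geometries and energies. Barriers are counted from the separate molecules, as gas-phase electronic energy.

How high is the climb? The calculation gives a 13.5 kcal/mol barrier. The blind forecast of 20.0 kcal/mol for the barrier proved 6.5 kcal/mol too high. One initial conformer underlies the barrier.

I move to the two sides of the step. Setting them against each other gives an energy change of -79.2 kcal/mol between the isolated, relaxed molecules of both sides.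

Now the bonds themselves. Wiberg bond orders and charges were taken from GFN2-xTB. The saddle point carries C8-N1 with a bond order of 0.26 at the saddle point and C3-N7 with a bond order of 0.29. The alkyne and azide bonds there show C8-C3 with a bond order of 2.56 and N9-N7 with a bond order of 2.05.

Lengths are my last question. The product gives me a yardstick, with a C8-N1 distance of 1.36 Å at the product end of the path and C3-N7 at 1.36 Å at the path's end.

I take C8-N1 now. The computed saddle point shows C8-N1 of length 2.16 Å. The guess of 2.20 Å for C8-N1 was 0.04 Å too long.

Then C3-N7. The same structure has C3-N7 at 2.09 Å at the saddle. The guess of 2.15 Å for C3-N7 lay 0.06 Å too long.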